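A: Start from the drawn structures. The amino member is `C/[N:3]=[C:8](C)/[C:9](O)=[CH:4]\N`, the hydroxy member `C/[N:3]=[C:8](C)/[C:9](O)=[CH:4]\O`. The chain runs N3, C8, C9, C4. N3 bears a methyl group, C8 a methyl group, C9 a hydroxy group.

B: And the one change?

A: It sits on C4, an atom that takes up a new bond. C4-N3 forms and a ring of four atoms closes. C4 is saturated in the product, as in `CC1=C(O)C(N)N1C`.

B: What would one expect from that alone?

A: The forecaster reasoned that a lone-pair group on C4 would feed electron density through the chain toward N3. It reasoned that this would stabilise the open form and leave C4 a poorer target for the nitrogen lone pair. The forecaster argued that this stabilisation would be lost on closure, and that a stronger donor would pay a higher price. The forecaster judged the amino group to be the stronger donor. It therefore expected the hydroxy member to close more easily, and it expected a gap of limited size.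

B: Then the energies. By what convention?

A: For all of them, what follows is electronic energy at ωB97M-V/def2-TZVP on geometries from B3LYP-D3(BJ)/def2-SVP in the gas phase wherever nothing else is named, with each barrier counted from the minimum at the reactant end of the path. The calculation gives the effect of the change directly: the barrier in electronic energy above the minimum at the reactant end of the path at ωB97M-V/def2-TZVP//B3LYP-D3(BJ)/def2-SVP in the gas phase of the hydroxy member lies 8.9 kcal/mol above that of the amino member.

B: And the verdict on the ordering?

A: On the ordering, the blind forecast that the hydroxy member would have the lower barrier does not hold: the barrier in electronic energy above the minimum at the reactant end of the path at ωB97M-V/def2-TZVP//B3LYP-D3(BJ)/def2-SVP in the gas phase for the amino member, 47.9 kcal/mol, is lower than that for the hydroxy member, 56.8 kcal/mol.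

B: And the size of the gap?

A: There, the blind forecast of 3.0 kcal/mol for the gap by which the hydroxy member would lie below the other, both barriers taken in electronic energy above the minimum at the reactant end of the path at ωB97M-V/def2-TZVP//B3LYP-D3(BJ)/def2-SVP in the gas phase, came out 11.9 kcal/mol too large.

B: Now the transition states. The changed group stands on C4. C4-N3 is the bond I would ask about. How long is it?

A: In the calculation, C4-N3 at the transition state of the amino member, 2.19 Å, is longer than that bond at the transition state of the hydroxy member, 2.13 Å.

B: How far has it come in bond order?

A: A definition is needed: by bond order is meant the Wiberg bond order in the IAO basis, at B3LYP-D3(BJ)/def2-SVP. On that scale, the share of its change in bond order that C4-N3 has made at the transition state of the amino member, 39%, is smaller than that at the transition state of the hydroxy member, 46%.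

B: Where does that place each saddle point along its path?

A: According to the calculation, the transition state of the amino member is early, and the transition state of the hydroxy member is central.

B: Where does each step end?

A: At the product end the calculation finds that the reaction energy in electronic energy between the minima at the two ends of the path at ωB97M-V/def2-TZVP//B3LYP-D3(BJ)/def2-SVP in the gas phase for the amino member, 17.2 kcal/mol, is lower than that for the hydroxy member, 21.6 kcal/mol.

B: What do the barriers look like at the level of the geometries themselves?

A: For the one, the calculation gives a 48.6 kcal/mol barrier in electronic energy above the minimum at the reactant end of the path at B3LYP-D3(BJ)/def2-SVP in the gas phase for the amino member.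

B: And for the other?

A: There it gives a 59.9 kcal/mol barrier in electronic energy above the minimum at the reactant end of the path at B3LYP-D3(BJ)/def2-SVP in the gas phase for the hydroxy member.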